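How much of the old ring still stands at the moment the two new carbon-carbon bonds are taking shape? The step as drawn is `C[c:9]1nc[cH:4][n:3][n:5]1.CS[C:7]#[CH:2]>>CS[c:7]1[c:9](C)nc[cH:4][cH:2]1.[N:3]#[N:5]`. As drawn, from left to right, this step is a Diels-Alder reaction of a triazine or pyridazine with an alkyne in which dinitrogen leaves in the same kinetic step. From the saddle point the path followed at this level leads down to the aromatic ring and dinitrogen and passes the bicyclic adduct's geometry without stopping at a minimum.

In the drawing, partner A is `C[c:9]1nc[cH:4][n:3][n:5]1`, which bears N3, C4, N5 and C9, and partner B is `[CH:2]#[C:7]SC`, which bears C2 and C7. The ring of partner A has six atoms, three of them nitrogen, and C9 and C4 stand across it from each other. C9 carries the methyl group and C4 carries a hydrogen. On partner B, C7 carries the methylthio group and C2 carries a hydrogen. C9-C7 and C4-C2 have to form. C9-N5 and N3-C4 have to break, and N3 and N5 leave as dinitrogen. The third nitrogen stays in the ring. The new six-membered ring carries the methyl group and the methylthio group on neighbouring atoms. Do the two new bonds grow at the same pace, given that the two ends of each partner differ? Does one old ring bond give way ahead of the other?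

The ring of partner A shows a C9-N5 distance of 1.34 Å at the reactant end of the path and an N3-C4 distance of 1.33 Å. How far have these two bonds stretched at the top of the climb? The optimised structure has a C9-N5 distance of 1.39 Å at the transition state and an N3-C4 distance of 1.38 Å. And the new bonds? C4-C2 at the transition state, 2.07 Å, is shorter than C9-C7, 2.34 Å.

The bond orders are of Wiberg's kind, in the IAO basis and the charges are IAO charges, at B3LYP-D3(BJ)/def2-SVP. How far has each bond come? For the new bonds, C9-C7 stands at 21% of its change in bond order at the transition state, and C4-C2 stands at 27% of its change in bond order. For the old ring bonds, C9-N5 stands at 15% of its change in bond order, and N3-C4 stands at 17% of its change in bond order. What remains of the old ring at that point? The bond order of C9-N5 at the transition state, 1.22, and that of N3-C4, 1.24, are about the same. The two departing nitrogens show an N5-N3 bond order of 1.62 at the transition state.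

Which bonds change first along the path? Along the path C4-C2 changes before C9-N5, and along the path N3-C4 lags behind C9-C7. And the two old ring bonds, do they part in sequence? Along the path N3-C4 and C9-N5 change together. Where between reactant and product does the saddle point lie? The four forming and breaking bonds have made 20% of their change in bond order on average at the transition state, and the saddle point is early. What shape does the whole path take? The path runs in two stages through a single transition state, with no minimum between them.

How high is the climb to that saddle point? The level is PBE0-D3(BJ)/def2-SVP//B3LYP-D3(BJ)/def2-SVP in the gas phase and the energies are given in free energy (harmonic, 1 M), unless something else is named; a barrier is counted from the separated molecules. The calculation puts the step at a barrier of 28.1 kcal/mol in free energy (harmonic, 1 M) above the separated molecules at PBE0-D3(BJ)/def2-SVP//B3LYP-D3(BJ)/def2-SVP in the gas phase. Where does the step end? The step closes with a reaction energy in free energy (harmonic, 1 M) between the separate, relaxed molecules of the two sides at PBE0-D3(BJ)/def2-SVP//B3LYP-D3(BJ)/def2-SVP in the gas phase that comes to -96.0 kcal/mol. For steps of this kind the more reliable ωB97M-V/def2-TZVP puts the barrier about 7 kcal/mol higher than PBE0-D3(BJ)/def2-SVP does.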